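Bonds to make and break, by label, read from the drawing: `CS[C:7](=[S:5])[O:6][C@@H:3](CC(C)C)[CH3:8]>>CS[C:7]([SH:5])=[O:6].CC(C)C[CH:3]=[CH2:8]`. The step drawn here, read from left to right, is a Chugaev elimination. New on the product side is H8-S5; gone are H8-C8 and C3-O6. The left side is one molecule, `CS[C:7](=[S:5])[O:6][C@H:3]([CH3:8])CC(C)C`, a xanthate ester. C7 is its thiocarbonyl carbon, with a double bond to S5, a single bond to O6 and a methylsulfanyl group as its third substituent. O6 links C7 to C3, a stereocentre that also carries a hydrogen, an isobutyl group and the methyl carbon C8. H8 is one of the three hydrogens on C8. The right side is two molecules. The first, `CS[C:7](=[O:6])[SH:5]`, is a thiol acid: O6 is its carbonyl oxygen, and S5 is a thiol sulfur carrying the former H8, with the methylsulfanyl group on C7 beside them. The second, `[CH2:8]=[CH:3]CC(C)C`, is a terminal alkene, with the isobutyl group on C3 and C8 as the methylene end. C8-C3 rises to a double bond, O6-C7 rises to a double bond, and C7-S5 drops to a single bond. C3 is a stereocentre in the reactant and none in the alkene. At the transition state, S5, C7, O6, C3, C8 and H8 form a ring of six atoms. Electronic energies in the gas phase are used throughout; the two levels differ in how the energy is computed, not in the structures: the geometries are those of B3LYP-D3(BJ)/def2-SVP; each reaction energy is taken between the separate, relaxed molecules of the two sides. The reaction energy of this step is 18.8 kcal/mol at B3LYP-D3(BJ)/def2-SVP, 16.3 kcal/mol at ωB97M-V/def2-TZVP; that is a shift of -2.5 kcal/mol. In this class, with 148 steps counted, the median shift is -2.2 kcal/mol and eight of ten fall between -3.2 kcal/mol and -0.7 kcal/mol; this step, one of those counted, lies inside that span. For a further step in this class, take 2.2 kcal/mol off its reaction energy at B3LYP-D3(BJ)/def2-SVP to estimate the one at ωB97M-V/def2-TZVP, allowing 1.5 kcal/mol, as far as that span reaches from the median; what the margin covers is the shift's spread among the counted steps, not the error of either level. This step by the rule: 18.8 kcal/mol less 2.2 kcal/mol comes to 16.6 kcal/mol, where ωB97M-V/def2-TZVP gives 16.3 kcal/mol; the two values lie 0.3 kcal/mol apart, inside the margin.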